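In `C/[N:5]=[C:1](\C)[O:2][c:4]1ccc(-c2ccco2)cc1>>C[N:5]([C:1](C)=[O:2])[c:4]1ccc(-c2ccco2)cc1`, the bond to be made is C4-N5 and the bond to be broken is C4-O2. C4 is a carbon of the six-membered ring. In the reactant this ring is held to the rest of the molecule through O2, and in the product it is held through N5. O2 and N5 are both attached to C1, so the aryl group shifts between the two ends of one three-atom unit, O2, C1 and N5. A single molecule goes in and a single molecule comes out, with the same atoms. The change does not stop at the two bonds named so far. In the reactant, C1 carries a double bond to N5 and a single bond to O2. With the aryl group gone from it, O2 has C1 as its one partner. With the aryl group attached, N5 has three neighbours: the methyl group, C1 and C4. So O2-C1 rises to a double bond and C1-N5 drops to a single bond. The reactant, an aryl imidate, thereby becomes a tertiary amide in which N5 bears a methyl group, the aryl group and an acetyl group. The methyl group on C1 stays there and is the methyl part of that acetyl group. The furan ring stands on the six-membered ring para to C4, and none of its bonds changes in this step. How high is the barrier for this shift of C4 from O2 to N5?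

Each number in a solvent rests on single points at the gas-phase geometries, in electronic energy at B3LYP-D3(BJ)/def2-SVP, and is set against the gas phase; the barrier is counted from the minimum at the reactant end of the path; up to 0.5 kcal/mol counts as about the same. For the passage of the aryl group from O2 to N5, the calculation gives a barrier of 40.1 kcal/mol in the gas phase. In acetonitrile the conductor-like model lowers the barrier by 3.0 kcal/mol and SMD lowers it by 3.6 kcal/mol. In toluene the conductor-like model lowers the barrier by 1.6 kcal/mol and SMD lowers it by 2.1 kcal/mol. Acetonitrile leaves the barrier 1.4 kcal/mol below where toluene leaves it, both in the conductor-like model. By charge is meant the IAO charge. The labelled atoms are, as drawn, C1, the carbon bearing a methyl group; O2, the oxygen on C1; C4, the ring carbon; and N5, the nitrogen bearing the other methyl group; at them C4-N5 forms, C4-O2 breaks, O2-C1 rises to a double bond and C1-N5 drops to a single bond. Signs aside, the labelled atoms bear about as much charge at the transition state as at the reactant end of the path. Take 100 steps computed alike whose labelled atoms bear about as much charge, signs aside, at the transition state: acetonitrile in the conductor-like model lowers the barrier in 51 of them, leaves it about the same in 33 and raises it in 16; this step is among the 51 with the lower barrier; in SMD acetonitrile lowers this step's barrier.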